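On the left of `COC(=O)[N-:6]/[N+:7](C)=[N:5]/C.CC(=O)O[CH:8]=[CH2:2]>>COC(=O)[N:6]1[N:7](C)[N:5](C)[CH2:2][C@@H:8]1OC(C)=O`, N6 carries the ester group and the formal negative charge, N7 carries a methyl group and the formal positive charge, and N5 carries a methyl group; in the alkene, C8 carries the acetoxy group and C2 is a methylene end. The step drawn here, read from left to right, is a 1,3-dipolar cycloaddition of an azimine to an alkene. Two bonds form, N5-C2 and N6-C8. C2-C8 drops to a single bond, and N5-N7 drops to a single bond. The product `COC(=O)N1[C@@H](OC(C)=O)CN(C)N1C` holds a five-membered ring of three nitrogens and two carbons. The transition state of this path is exo.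

The forecaster reasoned that this kind of dipole was reactive. It reasoned that N6 was the nucleophilic end and N5 the electrophilic end. The forecaster argued that the ester oxygen on the alkene made C2 the electron-rich carbon and C8 the electron-poor one. It concluded that the pairing of N6 with C8 and N5 with C2 suited this polarity. It expected these features to keep the barrier down. For the overall energy, two strong sigma bonds were expected to be gained. The forecaster reasoned that a carbon-carbon pi bond and the delocalized pi system of the dipole were lost. It judged the nitrogen-nitrogen single bonds of the saturated ring to be weak. The step should therefore be exothermic, with those weak ring bonds keeping the release in check.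

Energies are given in electronic energy at ωB97M-V/def2-TZVP//B3LYP-D3(BJ)/def2-SVP in the gas phase, unless something else is named, and a barrier is counted from the separated molecules. The calculation finds a barrier in electronic energy above the separated molecules at ωB97M-V/def2-TZVP//B3LYP-D3(BJ)/def2-SVP in the gas phase that comes to 11.3 kcal/mol. The blind forecast of 16.0 kcal/mol for the barrier in electronic energy above the separated molecules at ωB97M-V/def2-TZVP//B3LYP-D3(BJ)/def2-SVP in the gas phase was 4.7 kcal/mol too high.

The first correction yields a barrier in electronic energy with zero-point energy above the separated molecules at ωB97M-V/def2-TZVP//B3LYP-D3(BJ)/def2-SVP in the gas phase that comes to 12.7 kcal/mol. Thermal terms then lead to a barrier in enthalpy above the separated molecules at ωB97M-V/def2-TZVP//B3LYP-D3(BJ)/def2-SVP in the gas phase that comes to 12.0 kcal/mol. The free energy of activation is the Gibbs energy of the saddle point minus that of the separated molecules, at a stated temperature and standard state. The next entry is a barrier in free energy (harmonic, 1 atm) above the separated molecules at ωB97M-V/def2-TZVP//B3LYP-D3(BJ)/def2-SVP in the gas phase that comes to 26.7 kcal/mol. The low-mode treatment gives a barrier in free energy (low modes after Grimme, 1 atm) above the separated molecules at ωB97M-V/def2-TZVP//B3LYP-D3(BJ)/def2-SVP in the gas phase that comes to 27.2 kcal/mol. The change of standard state leaves a barrier in free energy (harmonic, 1 M) above the separated molecules at ωB97M-V/def2-TZVP//B3LYP-D3(BJ)/def2-SVP in the gas phase that comes to 24.8 kcal/mol. Both choices at once give a barrier in free energy (low modes after Grimme, 1 M) above the separated molecules at ωB97M-V/def2-TZVP//B3LYP-D3(BJ)/def2-SVP in the gas phase that comes to 25.3 kcal/mol.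

The path closes with a reaction energy in electronic energy between the minima at the two ends of the path at ωB97M-V/def2-TZVP//B3LYP-D3(BJ)/def2-SVP in the gas phase that comes to -34.1 kcal/mol. The same two minima show a reaction energy in electronic energy between the minima at the two ends of the path at B3LYP-D3(BJ)/def2-SVP in the gas phase that comes to -29.5 kcal/mol. The step also has a reaction energy in electronic energy between the separate, relaxed molecules of the two sides at ωB97M-V/def2-TZVP//B3LYP-D3(BJ)/def2-SVP in the gas phase that comes to -53.1 kcal/mol. The blind forecast of -29.0 kcal/mol for the reaction energy in electronic energy between the separate, relaxed molecules of the two sides at ωB97M-V/def2-TZVP//B3LYP-D3(BJ)/def2-SVP in the gas phase was 24.1 kcal/mol too high.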